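Bonds to make and break, reading them off `Clc1ncc[c:6](=[O:5])[nH:4]1.[OH2:3]>>Clc1ncc[c:6]([OH:5])[n:4]1.[OH2:3]`: H4-O3 and O5-H3 form, H4-N4 and O3-H3 break. Then C6-O5 drops to a single bond. Two hydrogens travel in this one step. The water `[OH2:3]` gives H3 to O5 and takes H4 from N4, and a water leaves again at the end. On the ring side the chloro member ends up as `[OH:5][c:6]1ccnc(Cl)[n:4]1`, with the former H3 on O5 and with N4 carrying no hydrogen.

Every member has the same six-membered ring, with two ring nitrogens. What varies is one group, and it stands on the ring carbon between N4 and the other ring nitrogen. C6 carries O5 and is the other neighbour of N4. Counting along the ring, the group's attached atom is two bonds from N4 and three from C6. The reacting atoms keep their labels in all five.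

The five ring partners, as drawn: chloro `O=c1ccnc(Cl)[nH]1`, methyl `Cc1nccc(=O)[nH]1`, tert-butyl `CC(C)(C)c1nccc(=O)[nH]1`, methoxy `COc1nccc(=O)[nH]1`, methoxycarbonyl `COC(=O)c1nccc(=O)[nH]1`. Sorting them by the atom attached to the ring gives three sets. Methyl, tert-butyl and methoxycarbonyl attach through carbon, methoxy attaches through oxygen, and chloro through chlorine. Within the carbon set, the attached carbon of methyl and tert-butyl carries only hydrogen or carbon, and that of methoxycarbonyl carries two oxygens.

Open questions for later me: how high is the climb in each member, does the sorting by attached atom say anything about it, and what else changes from member to member along with it?

Energies now. Energies are given in electronic energy at ωB97M-V/def2-TZVP//B3LYP-D3(BJ)/ma-def2-SVP (with p functions on hydrogen) in a conductor-like polarizable continuum model of water and a barrier is counted from the separated molecules, unless something else is named; the geometries were optimised in that medium too. Start with a pair of members: the barrier in electronic energy above the separated molecules at ωB97M-V/def2-TZVP//B3LYP-D3(BJ)/ma-def2-SVP (with p functions on hydrogen) in a conductor-like polarizable continuum model of water for the methyl member, 11.9 kcal/mol, is higher than that for the chloro member, 8.3 kcal/mol. Next pair: the barrier in electronic energy above the separated molecules at ωB97M-V/def2-TZVP//B3LYP-D3(BJ)/ma-def2-SVP (with p functions on hydrogen) in a conductor-like polarizable continuum model of water for the tert-butyl member, 11.3 kcal/mol, and that for the methoxy member, 10.8 kcal/mol, are about the same. That leaves a barrier of 10.0 kcal/mol in electronic energy above the separated molecules at ωB97M-V/def2-TZVP//B3LYP-D3(BJ)/ma-def2-SVP (with p functions on hydrogen) in a conductor-like polarizable continuum model of water for the methoxycarbonyl member. Across the series there is a range of 3.6 kcal/mol between the lowest and the highest value of the barrier in electronic energy above the separated molecules at ωB97M-V/def2-TZVP//B3LYP-D3(BJ)/ma-def2-SVP (with p functions on hydrogen) in a conductor-like polarizable continuum model of water in the series.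

One quantity at a time from here. The energy of the whole change comes up for inspection, ring partner and water on one side, the hydroxy ring and water on the other. In rising order of the reaction energy in electronic energy between the separate, relaxed molecules of the two sides at ωB97M-V/def2-TZVP//B3LYP-D3(BJ)/ma-def2-SVP (with p functions on hydrogen) in a conductor-like polarizable continuum model of water: the chloro member, 1.4 kcal/mol; the methoxy member, 4.0 kcal/mol, and the methoxycarbonyl member, 4.0 kcal/mol, about the same; the tert-butyl member, 5.4 kcal/mol, and the methyl member, 5.8 kcal/mol, about the same. Does the reaction energy go along with the barrier here?

Among the five members, in every pair that differs in both, the lower barrier in electronic energy above the separated molecules at ωB97M-V/def2-TZVP//B3LYP-D3(BJ)/ma-def2-SVP (with p functions on hydrogen) in a conductor-like polarizable continuum model of water goes with the lower reaction energy between the separate, relaxed molecules of the two sides.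

For the next two quantities, the bond orders are of Wiberg's kind, in the IAO basis and the charges are IAO charges, at B3LYP-D3(BJ)/ma-def2-SVP (with p functions on hydrogen). Where on the path does the saddle point stand? The transition state is central in all five members. And how do the four drawn bonds share out at that point? Take the chloro member as the worked case: at the transition state of the chloro member, H4-O3 is further along than O5-H3, and at the transition state of the chloro member, O3-H3 and O5-H3 are about equally far along. The methoxy member has a pair of its own to note: O5-H3 and O3-H3 are about equally far along at the transition state of the methoxy member. The bond to compare across all five is O5-H3, the new bond to the carbonyl oxygen. O5-H3 stands at 30% of its change in bond order at the transition state of the chloro member, and O5-H3 stands at 33% of its change in bond order at the transition state of the methoxycarbonyl member. Then O5-H3 stands at 38% of its change in bond order at the transition state of the methoxy member, O5-H3 stands at 44% of its change in bond order at the transition state of the tert-butyl member, and O5-H3 stands at 44% of its change in bond order at the transition state of the methyl member. Does that share go along with the barrier?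

Among the five members, in every pair that differs in both, the lower barrier in electronic energy above the separated molecules at ωB97M-V/def2-TZVP//B3LYP-D3(BJ)/ma-def2-SVP (with p functions on hydrogen) in a conductor-like polarizable continuum model of water goes with the smaller share of its change in bond order that O5-H3 has made at the transition state; in one further pair the barrier differs though that share does not.

Now the charge on O3, the water oxygen that takes H4 and gives up H3. Here the members are the contrast, each at its own saddle point. The calculation has a charge of -0.58 e on O3 at the transition state of the chloro member and a charge of -0.59 e on O3 at the transition state of the methoxycarbonyl member. The remaining three are a charge of -0.62 e on O3 at the transition state of the methoxy member, a charge of -0.64 e on O3 at the transition state of the tert-butyl member, and a charge of -0.65 e on O3 at the transition state of the methyl member. Does the charge on O3 go along with the barrier?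

Among the five members, in every pair that differs in both, the lower barrier in electronic energy above the separated molecules at ωB97M-V/def2-TZVP//B3LYP-D3(BJ)/ma-def2-SVP (with p functions on hydrogen) in a conductor-like polarizable continuum model of water goes with the less negative charge on O3 at the transition state; in one further pair the barrier differs though that charge does not.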